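Which bonds change in the step `O=[N+]([O-])c1cccc([C:8]#[N+:3][N-:5][CH:1]=[CH2:7])c1>>O=[N+]([O-])c1cccc([C:8]2=[N:3][N:5]=[CH:1][CH2:7]2)c1`, and how does this step stand within its class? In the reactant `[CH2:7]=[CH:1][N-:5][N+:3]#[C:8]c1cccc([N+](=O)[O-])c1`, C8 carries a phenyl ring with a nitro group in the meta position, and a triple bond joins it to N3, which bears a formal positive charge. N3 is bonded to N5, which bears a formal negative charge. N5 carries the vinyl group: C1 is the inner carbon of that group, with one hydrogen, and C7 is its terminal methylene end. The step drawn here, read from left to right, is a 1,5-electrocyclisation of an N-vinyl nitrile imine. The product `O=[N+]([O-])c1cccc([C:8]2=[N:3][N:5]=[CH:1][CH2:7]2)c1` is a ring of five atoms, two of them adjacent nitrogens. The ring closes between the two ends of the chain of five atoms: C8-C7 forms, the one new bond of the step, and it joins the carbon bearing the aryl group to the methylene carbon. No bond breaks. C8-N3 drops to a double bond, N5-C1 rises to a double bond, and C1-C7 drops to a single bond. The formal charges on N3 and N5 are gone in the product.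

Both levels are run on one set of geometries, from B3LYP-D3(BJ)/def2-SVP; each reaction energy is taken between the reactant and the product, each at its lowest located minimum; all energies are electronic energies in the gas phase. The reaction energy of this step is -37.2 kcal/mol at B3LYP/def2-SVP, -39.3 kcal/mol at B3LYP-D3(BJ)/def2-SVP, a shift of -2.1 kcal/mol. Within the class, over 133 counted steps, the same change of level shifts the reaction energy by -1.5 kcal/mol in the median, by -2.1 kcal/mol to -0.7 kcal/mol in eight of ten; among those counted, this step lies at the lower end of that span. As to a further step of the class, the estimate of the reaction energy at B3LYP-D3(BJ)/def2-SVP is the value at B3LYP/def2-SVP less 1.5 kcal/mol; 0.8 kcal/mol is the margin, that span's farthest reach from its median; the margin tells how well the one level can stand in for the other in this class, not how accurate either is. Worked on this step, -37.2 kcal/mol less 1.5 kcal/mol makes -38.7 kcal/mol; at B3LYP-D3(BJ)/def2-SVP the calculation gives -39.3 kcal/mol; the difference, 0.6 kcal/mol, is inside the margin. B3LYP-D3(BJ)/def2-SVP puts this step's reaction energy too high: on the same geometries ωB97M-V/def2-TZVP gives -51.9 kcal/mol.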